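`C[Si:1](C)(C)[N:2](c1ccc(C#N)cc1)[CH:6]=[O:5]>>C[Si:1](C)(C)[O:5]/[CH:6]=[N:2]/c1ccc(C#N)cc1`

`C[Si:1](C)(C)[N:2](c1ccc(Cl)cc1)[CH:6]=[O:5]>>C[Si:1](C)(C)[O:5]/[CH:6]=[N:2]/c1ccc(Cl)cc1`

The two reactions drawn here belong to one class: read from left to right, each is a 1,3-shift of a silyl group from nitrogen to oxygen.

One substituent separates the two drawings: the 4-cyanophenyl member carries a cyano group on its aryl ring where the 4-chlorophenyl member carries a chlorine atom. Everything else in the two starting materials is the same. Each is a formamide whose nitrogen, N2, holds three groups: a trimethylsilyl group through Si1, the substituted phenyl ring, and the formyl carbon C6. C6 carries one hydrogen and is double-bonded to O5.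

In both members Si1-O5 forms and Si1-N2 breaks. As drawn, C6-O5 drops to a single bond and N2-C6 rises to a double bond. The three methyl groups on Si1, the hydrogen on C6 and the aryl ring take no part in any of these bond changes.

The phenyl ring is attached to N2 through one of its carbons, so the ring as a whole sits on an atom where a bond breaks. The changed group stands on the ring carbon opposite that point of attachment, so it sits on no reacting atom and next to none: the ring lies between it and N2.

Each product is a formimidate, with the trimethylsilyl group on O5 and the substituted phenyl ring on N2.

The zero of both barriers is the reactant at its lowest located minimum; gaps of 1.0 kcal/mol or less are left uncalled; both kinds of energy are computed on one set of geometries, optimised at B3LYP-D3(BJ)/def2-SVP, with the harmonic frequencies from there; the numbers compared are barriers at B3LYP-D3(BJ)/def2-SVP in the gas phase; 298.15 K and 1 atm, ideal gas, are the conditions of the free energies.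

The 4-cyanophenyl member comes to a barrier of 19.6 kcal/mol in electronic energy, the 4-chlorophenyl member to one of 20.5 kcal/mol: the two lie 0.9 kcal/mol apart, too close to call.

In free energy the calculation gives 19.8 kcal/mol for the 4-cyanophenyl member and 21.0 kcal/mol for the 4-chlorophenyl member, a gap of 1.2 kcal/mol with the 4-cyanophenyl member as the lower.

From electronic energy to free energy the 4-cyanophenyl member's barrier moves by +0.2 kcal/mol and the 4-chlorophenyl member's by +0.5 kcal/mol; taken as the 4-chlorophenyl member's barrier less the 4-cyanophenyl member's, the gap is +0.9 kcal/mol in electronic energy and +1.2 kcal/mol in free energy, a move of 0.3 kcal/mol.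

With 236 pairs of 163 reactions of this class counted, 0.6 kcal/mol is the median size of a barrier's move and 0.5 kcal/mol that of a gap's; eight of ten gaps move by 1.2 kcal/mol or less; the order that is called in electronic energy, in 158 pairs, stands in free energy in 127, is turned round in 2 and is too close to call in 29; this pair is one of those counted.

Where a further pair of the class comes in, take the gap in electronic energy as the estimate of the gap in free energy, usually to within 1.2 kcal/mol; the barriers themselves move somewhat further: 0.6 kcal/mol in the median against 0.5 kcal/mol, less than twice as far; none of these numbers says how accurate the harmonic treatment is.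

Worked on this pair: a move of 0.3 kcal/mol, within the allowance of 1.2 kcal/mol; in electronic energy the two are too close to call; in free energy the 4-cyanophenyl member has the lower barrier.

How often such an estimate holds was counted on some computed cases of the class; for further cases it may hold less often.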